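Reading `CC(=O)[C:9]#[N+:7][N-:1]C.COC[C:5]#[CH:3]>>COC[c:5]1[c:9](C(C)=O)[n:7][n:1](C)[cH:3]1` from the left, an acetyl group sits on C9 and a methyl group on N1. Between these two atoms stands N7, which carries the formal positive charge and a triple bond to C9, while the formal negative charge lies on N1. This first molecule is a chain of one carbon and two nitrogens whose charges cancel. The second molecule is an ether with a carbon-carbon triple bond at the end of its chain: C5 bears the methoxymethyl group and C3 bears a hydrogen. The two molecules join end to end. The new bond C9-C5 forms between the carbon with the acetyl group and the carbon with the methoxymethyl group, and the new bond N1-C3 forms between the nitrogen with the methyl group and the terminal carbon. Neither molecule loses an atom, and no bond breaks. C9-N7 and C5-C3, both drawn triple in the reactants, stand as ring bonds in the product. What is new there is a five-membered ring of C9, N7, N1, C3 and C5, with its two nitrogens side by side and the formal charges gone.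

The numbers of 31 reactions of our own computing, each, as drawn, a 1,3-dipolar cycloaddition of a nitrile imine to an alkyne, stand together on a card (a summary in numbers, counted over reactions of one class) of this reaction's class; without exception they pair a nitrile imine with a terminal alkyne; of each the card counts the path that bonds the substituted carbon of the alkyne to the carbon end of the dipole. Electronic energies throughout, at ωB97M-V/def2-TZVP//B3LYP-D3(BJ)/def2-SVP in the gas phase; barriers are measured from the complex of the two partners. With 12.0 kcal/mol as their median, eight of ten of the card's barriers fall between 9.3 kcal/mol and 14.0 kcal/mol. With each member left out in turn, the median of the others misses its barrier by 1.7 kcal/mol on the mean and comes within two kcal/mol for 65% of them. Left out in its turn, this reaction is given 12.0 kcal/mol. 11.4 kcal/mol is the barrier from this reaction's own calculation. This barrier lies inside the span in which eight of ten of the card's barriers lie. The estimate missed by 0.6 kcal/mol, too high; that is smaller than the card's mean error of 1.7 kcal/mol. At the saddle point, for C9-C5 eight of ten of the card's reactions have 2.32 Å to 2.47 Å, the card estimates 2.38 Å, and the calculation gives 2.35 Å; for N1-C3 eight of ten of the card's reactions have 2.27 Å to 2.48 Å, the card estimates 2.39 Å, and the calculation gives 2.45 Å.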